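At the reactant end of the path two separate molecules lie side by side: the enol `O[CH:5]=[CH2:6]` and the amino aldehyde `N[CH2:7][CH:3]=O`. In the enol, C5 carries the hydroxyl group and is joined by a double bond to the methylene carbon C6. In the amino aldehyde, the methylene carbon C7 bears the amino group and is bonded to the carbonyl carbon C3. The product `N[CH2:7][CH:5](O)[CH2:6][CH:3]=O` is a single chain in which the two enol carbons stand between C7 and C3. Reading the whole change from `O[CH:5]=[CH2:6].N[CH2:7][CH:3]=O>>N[CH2:7][CH:5](O)[CH2:6][CH:3]=O`, C5-C7 forms and C6-C3 forms, while C7-C3 breaks. The bond C5-C6 drops to a single bond. The hydroxyl group stays on C5, the amino group stays on C7, and the aldehyde oxygen stays on C3. The reacting atoms C5, C6, C3 and C7 close a ring of four atoms at the transition state.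

Several things are open from the drawing alone. Do these bonds change at the same time, or one after the other? Where on the path does the transition state lie? How high is the barrier?

Two conventions are needed for the walk along the path. For the bonds, by bond order is meant the Wiberg bond order in the IAO basis, by charge the IAO charge. For the energies, what follows is electronic energy at B3LYP-D3(BJ)/def2-SVP in the gas phase wherever nothing else is named, with each barrier counted from the complex of the two partners.

The place to look is the middle of the path, at the lengths and bond orders around the ring of reacting atoms. There, 51% into the stretch of the path in which the bonds change, the electronic energy at B3LYP-D3(BJ)/def2-SVP in the gas phase stands at 66.2 kcal/mol above the complex of the two partners; C5-C7 is 2.36 Å long (bond order 0.21), C6-C3 is 1.62 Å long (0.79), C7-C3 is 1.93 Å long (0.57). The question of sequence can now be put to the calculation. On the bonds that are made, along the path C6-C3 changes before C5-C7. On the new bond to the carbonyl carbon and the bond that is given up, along the path C6-C3 changes before C7-C3.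

How close is this point to the top of the profile? According to the computed path, the transition state comes at 52% of the stretch of the path in which the bonds change. The climb to that saddle point is a barrier in electronic energy above the complex of the two partners at B3LYP-D3(BJ)/def2-SVP in the gas phase that comes to 66.3 kcal/mol. A single-point energy on the same geometry yields a barrier in electronic energy above the complex of the two partners at ωB97M-V/def2-TZVP//B3LYP-D3(BJ)/def2-SVP in the gas phase that comes to 67.1 kcal/mol.

What remains is the product end. The things to check there are whether C7 has left C3, what the length of the contact between C5 and C7 has become, and where the energy stands. At that end, 99% into the stretch of the path in which the bonds change, the electronic energy at B3LYP-D3(BJ)/def2-SVP in the gas phase stands at 21.7 kcal/mol above the complex of the two partners; C5-C7 is 1.82 Å long (bond order 0.87), C6-C3 is 1.50 Å long (0.99), C7-C3 is 2.43 Å long (0.04).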